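`[BH3-:6][NH3+:5].Clc1ccccc1[C:1](C1CC1)=[O:3]`

Question: how does the barrier for the transfer of two hydrogens from `[BH3-:6][NH3+:5]` to an aryl cyclopropyl ketone change when the group on C1 is 2-chlorophenyl in place of 4-fluorophenyl?

Answer: the two ketones are `[O:3]=[C:1](c1ccccc1Cl)C1CC1` and `[O:3]=[C:1](c1ccc(F)cc1)C1CC1`. In both, C1 is the carbonyl carbon, doubly bonded to O3, and it carries a cyclopropyl ring and the aryl ring. The varied group sits directly on this reacting atom. The chlorine stands on the ring carbon next to the one joined to C1, and the fluorine stands on the ring carbon opposite it. The reagent carries H6 on B6 and H5 on N5. In the one step, H6-C1 forms and B6-H6 breaks, while H5-O3 forms and H5-N5 breaks.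

The forecaster reasoned that the two opposing effects of the para fluorine would nearly cancel. That ketone should behave almost like the plain phenyl ketone. The ortho chlorine should pull on C1 over a short distance and make it a better acceptor of hydride. The chlorine should also twist the aryl ring out of the carbonyl plane and weaken the conjugation of the ketone. The forecaster reasoned that the transition state would pay less for this twist than the reactant. The forecaster expected the 2-chlorophenyl member to have the lower barrier, and it guessed a size for the gap.

Energies are given in electronic energy at ωB97M-V/def2-TZVP//B3LYP-D3(BJ)/def2-SVP in the gas phase, unless something else is named, and a barrier is counted from the separated molecules. As to the order of the two barriers, the blind forecast that the 2-chlorophenyl member would have the lower barrier holds: the barrier in electronic energy above the separated molecules at ωB97M-V/def2-TZVP//B3LYP-D3(BJ)/def2-SVP in the gas phase for the 4-fluorophenyl member, 8.9 kcal/mol, is higher than that for the 2-chlorophenyl member, 6.5 kcal/mol. The blind forecast of 1.5 kcal/mol for the gap by which the 2-chlorophenyl member would lie below the other, both barriers taken in electronic energy above the separated molecules at ωB97M-V/def2-TZVP//B3LYP-D3(BJ)/def2-SVP in the gas phase, came out 0.9 kcal/mol too small, which counts as a hit. Between the two members, the barrier in electronic energy above the separated molecules at ωB97M-V/def2-TZVP//B3LYP-D3(BJ)/def2-SVP in the gas phase of the 2-chlorophenyl member lies 2.4 kcal/mol below that of the 4-fluorophenyl member.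

Now the transition states. By bond order is meant the Wiberg bond order in the IAO basis, by charge the IAO charge, at B3LYP-D3(BJ)/def2-SVP. The varied group stands on C1. The bonds to ask about next are B6-H6 and H6-C1, the pair that carries H6 to that atom. B6-H6 and H6-C1 are about equally far along at the transition state of the 2-chlorophenyl member, and at the transition state of the 4-fluorophenyl member, B6-H6 and H6-C1 are about equally far along. Then comes the pair that carries H5 to O3. H5-O3 and H5-N5 are about equally far along at the transition state of the 2-chlorophenyl member, and H5-O3 and H5-N5 are about equally far along at the transition state of the 4-fluorophenyl member. Setting one pair against the other, B6-H6 is further along than H5-O3 at the transition state of the 2-chlorophenyl member, and at the transition state of the 2-chlorophenyl member, B6-H6 is further along than H5-N5.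

Across the reacting atoms as a whole, the two members are about the same in the mean share of their change in bond order that the four forming and breaking bonds have made, the charge on H5, the charge on N5, the charge on B6, the charge on H6, the charge on C1, the charge on O3 and the synchronicity, all at the transition state.

The step ends in `BN` and the alcohol, `O[C@@H](c1ccccc1Cl)C1CC1` or `O[C@H](c1ccc(F)cc1)C1CC1`. For these two ends, the reaction energy in electronic energy between the separate, relaxed molecules of the two sides at ωB97M-V/def2-TZVP//B3LYP-D3(BJ)/def2-SVP in the gas phase for the 2-chlorophenyl member, -19.4 kcal/mol, is lower than that for the 4-fluorophenyl member, -15.8 kcal/mol. Finally, the barrier in electronic energy above the separated molecules at B3LYP-D3(BJ)/def2-SVP in the gas phase for the 2-chlorophenyl member, 0.2 kcal/mol, is lower than that for the 4-fluorophenyl member, 3.7 kcal/mol.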